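The forecaster saw the drawn structures, the bonds that change, the level and the medium; it saw no number of the calculation. As drawn, from left to right, this step is a [2+2] cycloaddition of two ketenes to a cyclobutane-1,3-dione. In the labels of the drawing, partner A is `O=[C:3]=[CH:4]F`, which bears C3 and C4, and partner B is `O=[C:6]=[CH:9]C(F)(F)F`, which bears C6 and C9. Each partner is a cumulated system with an oxygen on its central carbon and, on its terminal carbon, a hydrogen and one substituent. C3 and C6 are the two carbonyl carbons, C4 carries the fluorine, and C9 carries the trifluoromethyl group. Two bonds form, C4-C6 and C3-C9, while C4-C3 and C9-C6 each drop to a single bond. The drawn product is a four-membered ring with its two carbonyl groups across from each other. In that ring, C3 is joined to C4 and C9, and C6 is joined to C4 and C9.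

The forecaster reasoned that the two new bonds would not close in step. It reasoned that the fluorine would push lone-pair density into the cumulated system and keep C4 nucleophilic. The forecaster argued that the trifluoromethyl group would pull density away from C9 and make C6 a good electrophile. C4 should therefore attack C6, and C3-C9 should close afterward. The forecaster expected C4-C6 to be far along at the transition state and C3-C9 to be still long and only loosely engaged. Both partners should need a fair amount of distortion, and no solvent would stabilise the charge developing along the leading bond. The forecaster thought the two substituents would cooperate along this path without lowering the intrinsic cost much. The forecaster inferred a value for the barrier from these costs. The forecaster concluded that one bond largely formed and the other barely begun would make the transition state central.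

Now to the optimised saddle point. The calculation locates it with a single imaginary frequency of 259i cm-1, and the path has a single stage. Of the stretching of the two forming bonds in the imaginary mode, C4-C6 makes up 85%. The geometry of this point has C4-C6 measuring 1.82 Å at the transition state. Concerning this distance, the forecast of 1.85 Å for C4-C6 is 0.03 Å longer than the calculated value and counts as a hit. Across the other pair of reacting carbons, the structure has C3-C9 measuring 2.84 Å. The forecast of 2.55 Å for C3-C9 is 0.29 Å shorter than the calculated value. For scale, the ring bonds come to C4-C6 measuring 1.55 Å at the product end of the path and C3-C9 measuring 1.56 Å.

By bond order is meant the Wiberg bond order in the IAO basis, by charge the IAO charge, at B3LYP-D3(BJ)/def2-SVP. The new bonds appear as C4-C6 with a bond order of 0.52 at the transition state and C3-C9 with a bond order of 0.10. The old carbon-carbon bonds of the partners stand at C4-C3 with a bond order of 1.25 and C9-C6 with a bond order of 1.46. C4-C6 has covered 57% of the way to its product bond order, and C3-C9 has covered 11% of the way to its product bond order. On average the two forming bonds stand at 34% of their change in bond order. The blind forecast that the transition state would be central does not hold: the transition state is early.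

The charges give another view of the same point. Between the partners, partner A has given up 0.36 e of charge at the transition state, and partner B has taken up 0.36 e of charge at the transition state. The path links a charge of -0.07 e on C4 at the reactant end of the path with a charge of 0.05 e on C4 at the transition state. It likewise links a charge of 0.47 e on C6 at the reactant end of the path with a charge of 0.34 e on C6 at the transition state.

The energy of the step comes next. Energies are given in electronic energy at ωB97M-V/def2-TZVP//B3LYP-D3(BJ)/def2-SVP in the gas phase, unless something else is named, and a barrier is counted from the separated molecules. Reaching this geometry takes 7.1 kcal/mol of electronic energy to distort partner A into its transition-state shape at B3LYP-D3(BJ)/def2-SVP in the gas phase. Partner B needs 21.0 kcal/mol of electronic energy to distort partner B into its transition-state shape at B3LYP-D3(BJ)/def2-SVP in the gas phase. Once distorted, the partners meet with an electronic interaction energy of -18.2 kcal/mol between the two distorted partners at the transition state at B3LYP-D3(BJ)/def2-SVP in the gas phase. The 7.1 kcal/mol of electronic energy to distort partner A, the 21.0 kcal/mol of electronic energy to distort partner B and the electronic interaction energy of -18.2 kcal/mol between them add up to the barrier of 9.9 kcal/mol in electronic energy above the separated molecules at B3LYP-D3(BJ)/def2-SVP in the gas phase. The whole step comes with a reaction energy of -31.9 kcal/mol in electronic energy between the separate, relaxed molecules of the two sides at ωB97M-V/def2-TZVP//B3LYP-D3(BJ)/def2-SVP in the gas phase. The climb to the transition state comes out as a barrier of 14.1 kcal/mol in electronic energy above the separated molecules at ωB97M-V/def2-TZVP//B3LYP-D3(BJ)/def2-SVP in the gas phase. The blind forecast of 29.0 kcal/mol for the barrier in electronic energy above the separated molecules at ωB97M-V/def2-TZVP//B3LYP-D3(BJ)/def2-SVP in the gas phase lies 14.9 kcal/mol over the calculated value.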